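A: `[c:6]1([NH:1][C:5]([CH:2]2CCCCCC2)=[O:4])[n:3]c2c(n1C)cc(cc2)-c1cc(cc(C)c1)C`

B: Walk it from the dimethylphenyl ring. That ring hangs on the fused benzene ring of a benzimidazole, and in the five-membered ring C6 lies between N3 and the nitrogen carrying a methyl group. C6 carries N1, N1 carries H1 and C5, C5 carries O4 and C2, and C2 belongs to the cycloheptyl ring.

A: Which bond is the axis, and what kind of motion turns about it?

B: The axis is C5-N1. What happens here is a rotation about the carbon-nitrogen bond of an N-aryl amide.

A: What supplied the structures and energies?

B: The neural network potential OrbMol v2 produced energies and geometries.

A: Before the results, tell me what the forecaster reasoned from the drawing.

B: The forecaster took the start as an ordinary secondary amide with O4 and C6 on the same side, and saw that the end pressed C6 and its ring system against the cycloheptyl ring while H1 came to sit beside O4. That change was judged to cost energy, though less than the bulk suggested, because the ring around C6 offered O4 either the lone pair of N3 or the methyl group on the other ring nitrogen. In the end form, the forecaster reasoned, the ring could turn roughly perpendicular to the amide plane and relieve its contact with the methine C2. The barrier was traced to lost donation from N1 into the carbonyl, a donation already weakened because the amidine-like C6 also drew on it. At the saddle, N1 was thought to regain some compensation by donating into the ring, while the strain of the start and the bulky acyl group trimmed the barrier further. The forecaster also pictured C5-N1 stretching as its partial double-bond character went and N1 pyramidalized.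

A: What did the calculation find for the energies?

B: Gas-phase electronic energy is meant, counted from the starting form, if nothing else is said. The path passes through a saddle point 15.7 kcal/mol above the start in electronic energy. The path was traced from a single starting conformer. The calculation also gives a free energy barrier of 14.8 kcal/mol at 298 K (Grimme's treatment of low modes) and a return barrier of 13.9 kcal/mol in electronic energy. The end lies 1.8 kcal/mol above the start in electronic energy. In free energy at 298 K the end lies at 2.1 kcal/mol against the start.

A: What stands behind those energies?

B: The potential mimics ωB97M-V/def2-TZVPD.

A: How did the forecaster's energies fare?

B: On the barrier in electronic energy the forecaster offered 14.5 kcal/mol, which is 1.2 kcal/mol too low. For the end minus the start in electronic energy the forecast stood at 3.0 kcal/mol, 1.2 kcal/mol too high.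

A: And the axis?

B: C5-N1 moves from 1.39 Å in the first minimum to 1.46 Å at the saddle point and to 1.39 Å in the second minimum. On the axis at the transition state the forecaster named 1.44 Å, which is 0.02 Å too short.

A: What happens at the neighbouring bonds and at N1?

B: At the saddle point C5-O4 is 1.20 Å; it is 1.21 Å in the first minimum and 1.21 Å in the second minimum. C5-C2 stands at 1.51 Å at the saddle, against 1.52 Å in the first minimum and 1.51 Å in the second minimum. In the first minimum the total of the bond angles around N1 is 353°, at the transition state about 345°, in the second minimum 359°.

A: How do the groups on the axis travel?

B: C6 and H1 trade places: C6 is on the side of O4 in the first minimum, H1 in the second minimum. At the transition state the torsion angle O4-C5-N1-H1 comes to 81°; it is about -160° in the first minimum and about 0° in the second minimum. The torsion angle O4-C5-N1-C6 reads -56° in the transition state, against about -15° in the first minimum and about -170° in the second minimum. At the saddle point both groups on N1 lean toward O4, one on each face of the carbonyl plane.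

A: Does anything beyond the axis turn?

B: The group joined through C6-N1 turns as well. The departure from flat about C6-N1 reads about 35° at the saddle, against about 55° in the first minimum and about 25° in the second minimum. The twist in the end form thus falls well short of the roughly perpendicular turn that the forecaster pictured. The group joined through C5-C2 turns as well.

A: Was any other saddle point looked for?

B: Just one of the two ways over the top was computed.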